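Read as drawn, `O=[S@@:5]1[CH2:8][CH:1]=[CH:7][CH2:4][O:3]1>>O=[S:5]=[O:3].[CH2:8]=[CH:1][CH:7]=[CH2:4]` starts from a six-membered ring in which S5 and O3 are neighbours, with S5 carrying another oxygen outside the ring and O3 carrying nothing beyond its two ring bonds. The step drawn here, read from left to right, is a retro-hetero-Diels-Alder loss of sulfur dioxide from a sultine to a diene.

S5 is bonded to the methylene carbon C8 and O3 to the methylene carbon C4. These two methylene groups flank the one carbon-carbon double bond of the ring, C1-C7, and each of its two carbons bears one hydrogen. Hydrogen is the only substituent on any ring carbon. S5 is drawn with a defined configuration. No formal charge stands on any atom on either side of the arrow. The four carbons C8, C1, C7 and C4 already form an unbranched chain in the reactant, and no carbon-carbon bond forms or breaks as drawn.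

Two bonds break, one at each end of that chain: C8-S5 breaks on the sulfur side, and C4-O3 breaks on the oxygen side. C8-C1 rises to a double bond, C7-C4 rises to a double bond, and C1-C7 drops to a single bond. O3-S5 rises to a double bond. No hydrogen changes place, and the oxygen outside the ring stays on S5. At the saddle point the reacting atoms form a ring of six atoms, and the shape is endo. In the products the ring is gone: S5 now bears two doubly bonded oxygens and no carbon, while C8 and C4 are now the methylene ends of an open chain.

Barriers from the reactant at its lowest located minimum, in electronic energy, in the gas phase, on geometries optimised at B3LYP-D3(BJ)/def2-SVP. Between B3LYP-D3(BJ)/def2-SVP and B3LYP-D3(BJ)/def2-TZVP this step's barrier moves by -4.8 kcal/mol: from 21.5 kcal/mol to 16.7 kcal/mol. The 78 steps of its class computed alike show -4.6 kcal/mol in the median for that change, eight of ten between -5.3 kcal/mol and -3.2 kcal/mol: this step lies inside that span. In eight of ten or more of these steps the class's median, added to the barrier at B3LYP-D3(BJ)/def2-SVP, gave the barrier at B3LYP-D3(BJ)/def2-TZVP to within 1.4 kcal/mol: on a next step of the class computed alike allow for that much. Tried on this step: 16.9 kcal/mol expected, 16.7 kcal/mol found at B3LYP-D3(BJ)/def2-TZVP: off by 0.2 kcal/mol, inside the allowance.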